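The bonds to be broken in `O=C[C@]1(c2ccccc2)C[C@H:1]2[CH:4]=[CH:6][C@@H:5]1[C:2](=O)[O:9]2>>O=[C:2]=[O:9].O=C[C@]1(c2ccccc2)C[CH:1]=[CH:4][CH:6]=[CH:5]1` are C5-C2 and C1-O9, and no pair of atoms unbonded on the left becomes bonded on the right. As drawn, from left to right, this step is a retro-Diels-Alder loss of carbon dioxide from the bicyclic adduct of a 2-pyrone and an alkene.

The reactant has two bridgehead carbons, C1 and C5, each bearing one hydrogen. Three bridges of two atoms join them, and each pair of bridges closes a six-membered ring. One bridge is the carbon-carbon double bond C6-C4, with C4 attached to C1 and C6 attached to C5; C4 and C6 each bear one hydrogen. Another bridge is a cyclic ester: its carbonyl carbon C2 is attached to C5, and its ring oxygen O9 links C2 to C1. The remaining bridge consists of a methylene group on C1 and a quaternary carbon on C5. That quaternary carbon bears an aldehyde group and a phenyl ring, neither of which sits directly on a reacting atom. The reactant is drawn with defined configuration at C1, C5 and the quaternary carbon.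

With C5-C2 and C1-O9 broken, the bridge of C2 and O9 leaves as carbon dioxide. O9-C2 rises to a double bond, and C2 now bears two doubly bonded oxygens. In the remaining carbon framework, C4-C1 rises to a double bond, C5-C6 rises to a double bond, and C6-C4 drops to a single bond. The new ring system is a single six-membered ring containing a diene, in which C1, C4, C6 and C5 each bear one hydrogen. The methylene group and the quaternary carbon are its two saturated ring atoms. Of the three configured centres, the quaternary carbon alone remains a stereocentre in the product.

Both barriers count from the reactant at its lowest located minimum, at B3LYP-D3(BJ)/def2-SVP, with geometries and harmonic frequencies of that level, as an ideal gas at 298.15 K and 1 atm; in this class one molecule passes through the saddle point. From electronic to Gibbs free energy a barrier adds three changes: zero-point energy, thermal enthalpy, and entropy times minus the temperature. In electronic energy 31.4 kcal/mol, in free energy 28.2 kcal/mol: this reaction's correction comes to -3.2 kcal/mol. One molecule keeps its translation and nearly all its rotation: the entropy term alone comes to -0.9 kcal/mol. 59 reactions of the class are counted: their median correction is -3.1 kcal/mol, and four of five run from -3.6 kcal/mol to -2.7 kcal/mol; here it lies inside that range. Taking 3.1 kcal/mol off the electronic barrier of each of these reactions gave the one in free energy to within 0.5 kcal/mol in at least four cases in five: the margin to keep. What the median correction gives here, 28.3 kcal/mol, misses the computed 28.2 kcal/mol by 0.1 kcal/mol: inside the margin.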